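In `[O-:2][N+:9]#[C:7]Cl` the carbon C7 carries a chlorine and is joined through N9 to the oxygen O2, which bears the formal negative charge. In `[CH2:8]=[CH:1]C(=O)C1CC1` the alkene carbon C1 carries a ketone group whose other side is a cyclopropyl ring, and C8 is a plain methylene end.

What must happen to reach `O=C(C1CC1)[C@H:1]1[CH2:8][O:2][N:9]=[C:7]1Cl`? C7-C1 forms and O2-C8 forms, so a ring closes. At the saddle point the reacting atoms form a ring of five atoms, and the enone has the s-cis shape.

How high would one put the climb from the structures alone? The forecaster reasoned that the filled orbital of the dipole should interact with the empty orbital of the enone. It reasoned that the carbonyl group would stay conjugated with the forming system and would steady the charge developing on C1. The cyclopropyl group was thought to be a spectator. On the energy of reaction, the forecaster argued that two pi bonds would be traded for two sigma bonds, and that the dipole should start high in energy.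

An energy now needs its convention: unless something else is named, an energy here is an electronic energy at ωB97M-V/def2-TZVP on geometries from B3LYP-D3(BJ)/def2-SVP in the gas phase, and a barrier is counted from the separated molecules. With that zero, the saddle point has a barrier in electronic energy above the separated molecules at ωB97M-V/def2-TZVP//B3LYP-D3(BJ)/def2-SVP in the gas phase that comes to 6.9 kcal/mol. The blind forecast of 12.0 kcal/mol for the barrier in electronic energy above the separated molecules at ωB97M-V/def2-TZVP//B3LYP-D3(BJ)/def2-SVP in the gas phase came out 5.1 kcal/mol too high.

Where does the product lie? As to the energy of reaction, the blind forecast of -46.0 kcal/mol for the reaction energy in electronic energy between the separate, relaxed molecules of the two sides at ωB97M-V/def2-TZVP//B3LYP-D3(BJ)/def2-SVP in the gas phase came out 12.1 kcal/mol too high.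

From where else can the same saddle point be counted? The two partners form a complex on their way, and from it the calculation finds a barrier in electronic energy above the complex of the two partners at ωB97M-V/def2-TZVP//B3LYP-D3(BJ)/def2-SVP in the gas phase that comes to 11.4 kcal/mol. At the level of the geometries, counted from the complex of the two partners the barrier in electronic energy at B3LYP-D3(BJ)/def2-SVP in the gas phase is 7.0 kcal/mol higher than counted from the separated molecules. Keep basis-set superposition in mind: with a double-zeta basis, partners that sit close use each other's basis functions, so the complex and the saddle point both come out a few kcal/mol too low relative to the separated molecules.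

What do other levels make of the same geometries? Side by side, with the saddle point and the minima on both sides kept as optimised at B3LYP-D3(BJ)/def2-SVP, the barrier in electronic energy above the separated molecules in the gas phase comes to 1.9 kcal/mol at B3LYP-D3(BJ)/def2-SVP, 6.9 kcal/mol at M06-2X/6-311+G(d,p), 10.1 kcal/mol at M06-2X/def2-TZVP and 6.9 kcal/mol at ωB97M-V/def2-TZVP. Against the geometry's own level, in electronic energy in the gas phase, the change from B3LYP-D3(BJ)/def2-SVP to M06-2X/6-311+G(d,p)//B3LYP-D3(BJ)/def2-SVP raises the barrier, counted from the separated molecules, by 5.0 kcal/mol. With the other basis, in electronic energy in the gas phase, the change from B3LYP-D3(BJ)/def2-SVP to M06-2X/def2-TZVP//B3LYP-D3(BJ)/def2-SVP raises the barrier, counted from the separated molecules, by 8.2 kcal/mol.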